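I start from the bonds in `C[C:9]1=[C:7](c2cccnc2)[C@@H:1]2CC[C@H:2]1[C:5]2=[O:4]>>C[C:9]1=[CH:2]CC[CH:1]=[C:7]1c1cccnc1.[C-:5]#[O+:4]`: C1-C5 and C2-C5 have to break.

The step drawn here, read from left to right, is a cheletropic loss of carbon monoxide from a cyclic ketone to a diene.

C5 is the one-carbon bridge between C1 and C2, and it carries O4. Both of its ring bonds go, and the drawing makes no new bond between separate atoms. The remaining bonds get rewritten instead. C1-C7 rises to a double bond. C9-C2 rises to a double bond. C7-C9 drops to a single bond. C5-O4 leaves as the triple bond of carbon monoxide. The pyridine ring stays on C7 and the methyl group stays on C9. The ring that remains has six atoms, with two double bonds in it.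

I now hold the drawn change. What I lack is the height of the saddle point. How high is it? One saddle point can carry several numbers, so which number belongs to which kind of energy? I will take them one at a time. I also want to know where the path ends.

I fix my footing now: what follows is electronic energy at ωB97M-V/def2-TZVP on geometries from B3LYP-D3(BJ)/def2-SVP in the gas phase, with each barrier counted from the reactant at its lowest located minimum, wherever nothing else is named. The calculation gives this saddle point a barrier that comes to 39.4 kcal/mol above the reactant at its lowest located minimum, in electronic energy at ωB97M-V/def2-TZVP//B3LYP-D3(BJ)/def2-SVP in the gas phase.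

Next I bring in the vibrations. The zero-point correction brings me to a barrier that comes to 36.8 kcal/mol above the reactant at its lowest located minimum, in electronic energy with zero-point energy at ωB97M-V/def2-TZVP//B3LYP-D3(BJ)/def2-SVP in the gas phase. Enthalpy is the next kind, and for it I write down a barrier that comes to 37.3 kcal/mol above the reactant at its lowest located minimum, in enthalpy at ωB97M-V/def2-TZVP//B3LYP-D3(BJ)/def2-SVP in the gas phase. Then comes free energy with every mode harmonic, where the saddle point stands at a barrier that comes to 36.0 kcal/mol above the reactant at its lowest located minimum, in free energy (harmonic, 1 atm) at ωB97M-V/def2-TZVP//B3LYP-D3(BJ)/def2-SVP in the gas phase.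

Soft modes need their own handling. Grimme's treatment gives each vibration an entropy between that of a harmonic oscillator and that of a free rotor, the softer the vibration the closer to the rotor, while zero-point energy and enthalpy stay harmonic. Treated that way, the saddle point carries a barrier that comes to 36.2 kcal/mol above the reactant at its lowest located minimum, in free energy (low modes after Grimme, 1 atm) at ωB97M-V/def2-TZVP//B3LYP-D3(BJ)/def2-SVP in the gas phase.

Now I change only the standard state. The harmonic treatment then has a barrier that comes to 36.0 kcal/mol above the reactant at its lowest located minimum, in free energy (harmonic, 1 M) at ωB97M-V/def2-TZVP//B3LYP-D3(BJ)/def2-SVP in the gas phase. For Grimme's treatment I write a barrier that comes to 36.2 kcal/mol above the reactant at its lowest located minimum, in free energy (low modes after Grimme, 1 M) at ωB97M-V/def2-TZVP//B3LYP-D3(BJ)/def2-SVP in the gas phase.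

Where does the step lead? The step ends with a reaction energy that comes to 7.5 kcal/mol between the minima at the two ends of the path, in electronic energy at ωB97M-V/def2-TZVP//B3LYP-D3(BJ)/def2-SVP in the gas phase. The path also carries a reaction energy that comes to 9.8 kcal/mol between the minima at the two ends of the path, in electronic energy at B3LYP-D3(BJ)/def2-SVP in the gas phase.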